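A forecaster who sees only the structures would look first at the conjugated chain that runs from a methyl end to a phenyl ring. The step is `FC(F)(F)[C:8](=[CH:9]/[CH3:4])/[CH:7]=[CH:1]/c1ccccc1>>FC(F)(F)/[C:8]([CH:9]=[CH2:4])=[CH:7]/[CH2:1]c1ccccc1`. On the left, the methyl carbon C4 carries H4 and is joined to C9. C9 is doubly bonded to C8, which bears the trifluoromethyl group; C8 is joined to C7, and C7 is doubly bonded to C1, which bears the phenyl ring. On the right, the former H4 stands on C1, and the double bonds lie between C4 and C9 and between C8 and C7. So the H4-C1 bond forms and the H4-C4 bond breaks, while C4-C9 and C8-C7 rise to double bonds and C9-C8 and C7-C1 drop to single bonds. The step drawn here, read from left to right, is a [1,5]-sigmatropic hydrogen shift.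

The forecaster reasoned that the chain would have to fold about the central C8-C7 bond to bring C4 and C1 within reach. It thought that this folding would cost energy, and it expected a further penalty from the trifluoromethyl group, which it mistakenly took to lie close to the methyl end, though the two groups are trans across the C9-C8 double bond. The forecaster reasoned that the phenyl ring would be conjugated with the chain on the left and cut off from it on the right, because C1 would become a saturated benzylic carbon. That loss of conjugation should pull the transition state a little toward the product side, with the forming H4-C1 bond shorter than the breaking H4-C4 bond. The forecaster judged the shift to remain essentially symmetric all the same, and it concluded that the transition state would be central. The forecaster argued that the barrier would have to pay for the long distance the hydrogen would have to span. The barrier would also have to pay for the conformational cost, the lost phenyl conjugation and the supposed penalty near the trifluoromethyl group, and the forecaster drew its estimates for the barrier and for both lengths from these arguments.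

The energies come next. Unless something else is named, an energy here is an electronic energy at ωB97X-D/def2-SVP on geometries from B3LYP-D3(BJ)/def2-SVP in the gas phase, and a barrier is counted from the minimum at the reactant end of the path. The step has a reaction energy in electronic energy between the minima at the two ends of the path at ωB97X-D/def2-SVP//B3LYP-D3(BJ)/def2-SVP in the gas phase that comes to 5.9 kcal/mol. The saddle point lies at a barrier of 37.3 kcal/mol in electronic energy above the minimum at the reactant end of the path at ωB97X-D/def2-SVP//B3LYP-D3(BJ)/def2-SVP in the gas phase. The blind forecast of 39.0 kcal/mol for the barrier in electronic energy above the minimum at the reactant end of the path at ωB97X-D/def2-SVP//B3LYP-D3(BJ)/def2-SVP in the gas phase came out 1.7 kcal/mol too high, which counts as a hit.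

The saddle point itself carries a single imaginary frequency of 1583i cm-1, and the path runs in one stage. Of the stretching of the two forming and breaking bonds in the imaginary mode, H4-C1 makes up 52%. Turning to the geometry, the reactant has H4-C4 measuring 1.10 Å at the reactant end of the path, and the optimised saddle point has H4-C4 measuring 1.46 Å at the transition state. The forecast of 1.46 Å for H4-C4 came out exactly right, which counts as a hit. On the other side of the hydrogen, the product has H4-C1 measuring 1.10 Å at the product end of the path, and the saddle point has H4-C1 measuring 1.41 Å at the transition state. The forecast of 1.38 Å for H4-C1 came out 0.03 Å too short, which counts as a hit. H4-C1 at the transition state, 1.41 Å, is shorter than H4-C4, 1.46 Å.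

Charges are IAO charges and bond orders are Wiberg bond orders in the IAO basis, at B3LYP-D3(BJ)/def2-SVP. The migrating hydrogen carries 0.14 e on H4 at the reactant end of the path and 0.15 e on H4 at the transition state. The carbon that gives it up carries -0.39 e on C4 at the reactant end of the path and -0.34 e on C4 at the transition state, and the carbon that receives it carries -0.12 e on C1 at the reactant end of the path and -0.19 e on C1 at the transition state. The two bonds to hydrogen at the saddle point show a bond order of 0.44 for H4-C4 and a bond order of 0.47 for H4-C1. Along the carbon chain the saddle point has a bond order of 1.42 for C4-C9 and a bond order of 1.46 for C8-C7. The other two carbon bonds stand at a bond order of 1.38 for C9-C8 and a bond order of 1.31 for C7-C1.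

How far have the two bonds to hydrogen come? H4-C4 stands at 54% of its change in bond order, and H4-C1 stands at 50% of its change in bond order. Along the path H4-C4 and H4-C1 change together, with a synchronicity of 0.96 at the transition state. The two forming and breaking bonds have made 52% of their change in bond order on average at the transition state, and the blind forecast that the transition state would be central holds: the saddle point is central.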